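Which bonds change in the step `Fc1cccc(-[c:9]2[cH:5][cH:7]c[c:6]([O:2][CH2:4][CH:1]=[CH2:11])[cH:8]2)c1>>Fc1cccc([C:9]2=[CH:5][CH:7]=C[C:6](=[O:2])[C@H:8]2[CH2:11][CH:1]=[CH2:4])c1`, and how high is its barrier?

C6 of the labelled benzene ring carries the oxygen O2, and O2 carries an allyl chain: C4 is the methylene next to oxygen, C1 is the inner alkene carbon and C11 is the methylene end of the alkene. C8 stands next to C6 and bears a hydrogen. On its other side C8 is joined to C9, and C9 carries the fluorophenyl group. The second carbon next to C6 has no label and also bears a hydrogen. C5 and C7 lead round the ring from C9 to that unlabelled carbon.

The product keeps the six-membered ring, but the ring is a benzene ring no longer. C6 is now a ketone carbon with O2 doubly bonded to it. C8 bears its hydrogen and the allyl chain, and it has single bonds to C6 and C9. The two carbon-carbon double bonds of the ring run from C9 to C5 and from C7 to the unlabelled carbon. The chain is now held by C11, and C4 has become the methylene end of the alkene. So the allyl group has passed from oxygen to the neighbouring ring carbon and has turned end for end, which makes this a Claisen rearrangement that ends at the ketone as drawn.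

One bond forms and one breaks: C8-C11 forms and O2-C4 breaks. Within the chain, C4-C1 rises to a double bond and C1-C11 drops to a single bond. At the oxygen, C6-O2 rises to a double bond and C8-C6 drops to a single bond. Further round the ring, C9-C8 drops to a single bond, C5-C9 rises to a double bond and C7-C5 drops to a single bond. At the transition state, C8, C6, O2, C4, C1 and C11 form a six-membered ring in the shape of a chair, and C9-C8, C5-C9 and C7-C5 lie outside it.

No structure was relaxed in a solvent: each number there rests on single points at the gas-phase geometries and is set against the gas phase; energies are electronic, at B3LYP-D3(BJ)/def2-SVP, the barrier counted from the minimum at the reactant end of the path; 0.5 kcal/mol or less counts as about the same. For this rearrangement the calculation gives a barrier of 32.8 kcal/mol in the gas phase. In acetonitrile the conductor-like model lowers the barrier by 1.6 kcal/mol and SMD lowers it by 1.0 kcal/mol. In toluene the conductor-like model lowers the barrier by 0.9 kcal/mol and SMD lowers it by 0.4 kcal/mol: the second counts as about the same as in the gas phase. Of the two solvents in the conductor-like model, acetonitrile gives the lower barrier, by 0.7 kcal/mol. The charges are IAO charges. The labelled atoms are, as drawn, the ring carbons C5, C6, C7, C8 and C9, the oxygen O2 and the allyl carbons C4, C1 and C11: at them C8-C11 forms, O2-C4 breaks, C6-O2, C4-C1 and C5-C9 rise to double bonds, and C8-C6, C1-C11, C9-C8 and C7-C5 drop to single bonds. At the transition state the labelled atoms bear 0.21 e more charge, signs aside, than at the reactant end of the path. In every 100 of the 2,962 steps computed alike whose labelled atoms bear over 0.10 e more charge, signs aside, at the transition state, acetonitrile in the conductor-like model lowers the barrier in 71, raises it in 9 and leaves it about the same in 20: this step belongs to the 71 with the lower barrier; in SMD acetonitrile lowers this step's barrier.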